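Which bonds have to be made and broken in `CCC(CC)[S@@H+:2][Si-:6](C)C>>CCC(CC)[S:2][SiH:6](C)C`? As drawn, from left to right, this step is a shift of a hydrogen from sulfur to silicon in the Lewis adduct of a silylene with a single thiol molecule, the second half of the insertion into the S-H bond, computed in the gas phase. You have two to watch: Si6-H2 forms and S2-H2 breaks. What does the reactant look like? In `CCC(CC)[SH+:2][Si-:6](C)C`, S2 carries three substituents: H2, Si6 and a carbon that bears two ethyl groups. As drawn, S2 holds a formal positive charge. And its neighbour? Si6 holds the formal negative charge, and besides S2 it has only two methyl groups, three bonds in all. The molecule as a whole is neutral. What is new in `CCC(CC)[S:2][SiH:6](C)C`? The former H2 now stands on Si6, and S2 is left with Si6 and the carbon as its neighbours; neither S2 nor Si6 carries a formal charge. Geometries from B3LYP-D3(BJ)/def2-SVP; on them electronic energies in the gas phase, barriers from the reactant at its lowest located minimum. From B3LYP-D3(BJ)/def2-SVP to ωB97M-V/def2-TZVP this step's barrier goes from 10.2 kcal/mol to 13.5 kcal/mol: by +3.3 kcal/mol. In its class the 141 steps computed alike have a median move of +3.7 kcal/mol; eight of ten of those steps lie between +2.9 kcal/mol and +4.8 kcal/mol: this step lies inside that span. The class's median added to the barrier at B3LYP-D3(BJ)/def2-SVP estimates the barrier at ωB97M-V/def2-TZVP for a next step computed alike, 1.1 kcal/mol being the allowance: eight of ten or more of the counted steps lay inside. Left as it stands, this step's 10.2 kcal/mol at B3LYP-D3(BJ)/def2-SVP lies 3.3 kcal/mol from its barrier at ωB97M-V/def2-TZVP; after the median is added the sum, 13.9 kcal/mol, stands 0.4 kcal/mol away, within the allowance. This step is itself among the 141 steps counted.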